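`[CH2:2]=[O+:9][O-:4].CN(C)C(=O)[CH:6]=[CH2:1]>>CN(C)C(=O)[C@H:6]1[O:4][O:9][CH2:2][CH2:1]1`

`[CH2:2]=[O+:9][O-:4].COc1ccccc1[CH:6]=[CH2:1]>>COc1ccccc1[C@@H:6]1[O:4][O:9][CH2:2][CH2:1]1`

One class holds both reactions shown: taken from left to right as drawn, either one is a 1,3-dipolar cycloaddition of a carbonyl oxide to an alkene.

One group on C6 separates the two reactions: the dimethylcarbamoyl member has a dimethylcarbamoyl group there, joined through its carbonyl carbon, and the 2-methoxyphenyl member has a 2-methoxyphenyl group, joined through a benzene ring carbon whose neighbour in that ring bears the methoxy group. On the left-hand side of each reaction stand two molecules. One is the carbonyl oxide, in which the methylene carbon C2 is double-bonded to the positively charged O9, and O9 carries the negatively charged O4. The other is the alkene, in which the terminal methylene carbon C1 is double-bonded to C6. The right-hand side is one uncharged molecule with a saturated five-membered ring of two adjacent oxygen atoms and three carbon atoms. The ring runs through C6, O4, O9, C2 and C1. C2-C1 and O4-C6 are the new bonds of the right-hand side, C2-O9 drops to a single bond, and C1-C6 drops to a single bond. The varied group stands directly on an atom whose bonds change: on the alkene carbon C6 on the left-hand side, and on the ring carbon C6, bonded to O4 and C1, on the right-hand side.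

The four reaction energies are computed at B3LYP-D3(BJ)/def2-SVP for the gas phase; neither kind of energy has structures of its own: structures and harmonic frequencies are those of B3LYP-D3(BJ)/def2-SVP; lower means further towards the negative; at 1.0 kcal/mol or less apart, two reaction energies are too close to call; both reaction energies are defined alike: the difference between the separate, relaxed molecules of the two sides, with the left-hand side subtracted; in the zero-point-corrected energy each molecule's electronic energy is raised by the zero-point energy of its harmonic vibrations.

In electronic energy the reaction energy of the dimethylcarbamoyl member is -68.8 kcal/mol and that of the 2-methoxyphenyl member -67.7 kcal/mol; the difference comes to 1.1 kcal/mol, and the lower value belongs to the dimethylcarbamoyl member.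

In the zero-point-corrected energy, -63.4 kcal/mol is computed as the reaction energy of the dimethylcarbamoyl member, -62.6 kcal/mol as that of the 2-methoxyphenyl member: too close to call, the difference being 0.8 kcal/mol.

Subtracting the dimethylcarbamoyl member's reaction energy from the 2-methoxyphenyl member's gives the energy of a formal exchange: the 2-methoxyphenyl member's reaction forwards, the dimethylcarbamoyl member's backwards.

The dimethylcarbamoyl member's reaction energy shifts by +5.4 kcal/mol between electronic energy and the zero-point-corrected energy; the 2-methoxyphenyl member's shifts by +5.1 kcal/mol: the difference goes from +1.1 kcal/mol to +0.8 kcal/mol, a change of 0.3 kcal/mol.

The count for this class covers 196 pairs built from 175 reactions: the median sizes are 5.2 kcal/mol for the shift of a reaction energy and 0.2 kcal/mol for the change of a difference; in eight pairs out of ten the change stays at 0.4 kcal/mol or less; of 136 pairs with a lower member in electronic energy, that member is still the lower in the zero-point-corrected energy in 130, the other one in none, and the call is too close in 6; the pairs counted for the class include this pair.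

Given a further pair from this class, take the difference in the zero-point-corrected energy to be its value in electronic energy: within 0.4 kcal/mol of that value eight times out of ten; the ranking is kept in 130 of 136 ranked pairs; a difference changes by 0.2 kcal/mol in the median, a reaction energy on its own shifts by 5.2 kcal/mol: at least twice as much; agreement between the two settings is counted; the accuracy of the harmonic treatment is a separate matter.

For this pair the rule is off by 0.3 kcal/mol, a miss within the 0.4 kcal/mol that covers eight pairs in ten; the dimethylcarbamoyl member lies lower in electronic energy, while in the zero-point-corrected energy no lower member can be named.

How often such an estimate holds was counted on some computed cases of the class; for further cases it may hold less often.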